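`CC(C)[C:1]#[N+:6][O-:7].CC/[CH:8]=[CH:2]/C=O`

Bonds to make: C1-C2 and O7-C8, both new. Bonds that change order as drawn: the triple bond C1-N6 ends as a double bond, and C2-C8 drops to a single bond. Nothing is cut outright, and every atom of the two partners ends up in the product.

The partners first. The nitrile oxide `CC(C)[C:1]#[N+:6][O-:7]` has C1 carrying the isopropyl group and triple-bonded to N6. N6 bears a formal plus charge, and O7 on N6 bears a formal minus charge. The unsaturated aldehyde `CC/[CH:8]=[CH:2]/C=O` has C2 carrying the formyl group and C8 carrying the ethyl group, with a double bond between them.

Now the new connections, read off the labels. C1, the carbon end of the nitrile oxide, joins C2, the alkene carbon with the formyl group. O7, the oxygen end, joins C8, the alkene carbon with the ethyl group. The product `CC[C@H:8]1[O:7][N:6]=[C:1](C(C)C)[C@@H:2]1C=O` has a five-membered ring running O7, N6, C1, C2, C8 and back to O7. The isopropyl group stays on C1, the formyl group on C2 and the ethyl group on C8, and the double bond between C1 and N6 sits inside the ring. At the transition state the reacting atoms form a ring of five atoms, and the carbonyl of the formyl group is s-trans to the reacting C2-C8 double bond.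

What is open: where along the path does the transition state lie, how high is it, and do C1-C2 and O7-C8 change together or one after the other?

Conventions for these notes: energies are given in electronic energy at B3LYP-D3(BJ)/def2-SVP in the gas phase, unless something else is named, and a barrier is counted from the complex of the two partners. Also, bond orders are Wiberg bond orders in the IAO basis and charges are IAO charges.

Walking the path from the reactant end, the things to read are the gap between C1 and C2, the gap between O7 and C8, and the energy. 1% into the stretch of the path in which the bonds change, the electronic energy at B3LYP-D3(BJ)/def2-SVP in the gas phase stands at 6.7 kcal/mol above the complex of the two partners; C1-C2 is 2.64 Å long (bond order 0.04), O7-C8 is 2.55 Å long (0.07).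

Next, the saddle point itself. Where does it sit in the stretch? The transition state lies at 39% of the stretch of the path in which the bonds change; judged by how far the bond changes have come, the transition state is early. How high is it? The saddle point has a barrier in electronic energy above the complex of the two partners at B3LYP-D3(BJ)/def2-SVP in the gas phase that comes to 13.9 kcal/mol, and beside it stands a barrier in electronic energy above the complex of the two partners at ωB97M-V/def2-TZVP//B3LYP-D3(BJ)/def2-SVP in the gas phase that comes to 15.6 kcal/mol.

Back to the two new bonds at the saddle point, and how they stand against each other. At the transition state, O7-C8 and C1-C2 are about equally far along. Now each bond over the stretch: C1-C2 reaches half of its change at 55% of the stretch of the path in which the bonds change, and O7-C8 reaches half of its change at 56% of that stretch.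

Is there a stop on the way, some intermediate between the partners and the ring? The path has a single stage.

Now the product end of the stretch, where the ring stands closed. The same two bonds and the energy are the things to read once more. 100% into the stretch of the path in which the bonds change, the electronic energy at B3LYP-D3(BJ)/def2-SVP in the gas phase stands at 23.2 kcal/mol below the complex of the two partners; C1-C2 is 1.58 Å long (bond order 0.92), O7-C8 is 1.56 Å long (0.85).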